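I start with what is drawn. The open chain is `C/[C:8](C#N)=[N:2]/[CH:4]=[C:9](/C)N`. C8 carries a methyl group and a cyano group and is doubly bonded to N2. N2 is singly bonded to C4, which bears one hydrogen. C4 is doubly bonded to C9, and C9 carries a methyl group and an amino group. Four atoms in a row, then, with C8 and C9 as the two ends.

The product is `C[C:8]1(C#N)[N:2]=[CH:4][C:9]1(C)N`. I compare the two drawings. C8-C9 forms, so a ring of four atoms closes. C8-N2 drops to a single bond. C4-N2 rises to a double bond. C9-C4 drops to a single bond. One new bond and three shifted ones. In the ring, C8 and C9 each have four single bonds.

What would one expect from this alone? The forecaster reasoned that only one new bond is made while the double bonds shift, so it expected one transition state and no intermediate. The forecaster argued that the amino group on C9 and the cyano group on C8 would stabilise the open chain through delocalisation. It reasoned that closing the small ring would destroy this delocalisation, so the product should lie above the reactant in energy. The forecaster inferred that the transition state should therefore come late on the path and look like the ring. For the height, the forecaster pictured a cost for the ring closure itself, and it thought that the stabilised open chain would add to this cost.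

Now I walk the path. I fix my conventions before any number comes in. For what follows, energies are given in electronic energy at B3LYP-D3(BJ)/def2-SVP in the gas phase, unless something else is named, and a barrier is counted from the minimum at the reactant end of the path. Also, the charges are IAO charges and the bond orders are of Wiberg's kind, in the IAO basis.

I watch the two chain ends, C8 and C9. At the start of the bond changes the calculation gives this situation: 1% into the stretch of the path in which the bonds change, the electronic energy at B3LYP-D3(BJ)/def2-SVP in the gas phase stands at 33.1 kcal/mol above the minimum at the reactant end of the path; C8-C9 is 2.57 Å long (bond order 0.12).

Next I want the top of the path. As for its place, the transition state lies at 40% of the stretch of the path in which the bonds change. On the position: the blind forecast that the transition state would be late does not hold: judged by how far the bond changes have come, the transition state is early.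

How high is the top? The calculation gives a barrier of 42.2 kcal/mol in electronic energy above the minimum at the reactant end of the path at B3LYP-D3(BJ)/def2-SVP in the gas phase. A second level on the same geometry gives a barrier of 41.0 kcal/mol in electronic energy above the minimum at the reactant end of the path at ωB97M-V/def2-TZVP//B3LYP-D3(BJ)/def2-SVP in the gas phase. On the height: the blind forecast of 45.0 kcal/mol for the barrier in electronic energy above the minimum at the reactant end of the path at B3LYP-D3(BJ)/def2-SVP in the gas phase came out 2.8 kcal/mol too high.

Past the top I keep my eye on the same pair of atoms. Where does the new bond reach its midpoint? By the calculation, C8-C9 is half changed at 50% of the stretch of the path in which the bonds change.

Then I go to the end of the stretch and look at the ring bond once again. There the calculation finds the following state of the molecule: 100% into the stretch of the path in which the bonds change, the electronic energy at B3LYP-D3(BJ)/def2-SVP in the gas phase stands at 25.3 kcal/mol above the minimum at the reactant end of the path; C8-C9 is 1.71 Å long (bond order 0.82).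

One question is left, the shape of the whole path. On the shape: the blind forecast that the path would run in one stage holds: the path has a single stage.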